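`COCc1cccc([C:6]#[N+:3][S-:2])c1.Br[C:1]#[CH:8]`

The bonds to be made are C6-C8 and S2-C1, and the step as drawn breaks no bond outright: `COCc1cccc([C:6]#[N+:3][S-:2])c1.Br[C:1]#[CH:8]>>COCc1cccc(-[c:6]2[n:3][s:2][c:1](Br)[cH:8]2)c1`. As drawn, from left to right, this step is a 1,3-dipolar cycloaddition of a nitrile sulfide to an alkyne.

The nitrile sulfide `COCc1cccc([C:6]#[N+:3][S-:2])c1` is a benzene ring with two substituents, one ring carbon lying between the two positions that carry them. One substituent is a methoxymethyl group, whose methylene end is attached to the ring. The other is the reacting part, a chain of three atoms, C6, N3 and S2, with C6 attached directly to the ring. C6 is joined to N3 by a triple bond and N3 to S2 by a single bond. The formal charges are plus on N3 and minus on S2, and S2 carries no other group.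

The alkyne `[CH:8]#[C:1]Br` has just two carbons, joined by a triple bond: C1 carries the bromine and C8 carries a hydrogen. The ends of the three-atom chain pair up with these carbons in one particular way: C6 is joined to C8, the carbon with the hydrogen, and S2 is joined to C1, the carbon with the bromine. C6-N3 is a triple bond in the nitrile sulfide and a ring bond in the product. C8-C1 is likewise a triple bond in the alkyne and a ring bond in the product.

The product `COCc1cccc(-[c:6]2[cH:8][c:1](Br)[s:2][n:3]2)c1` is neutral, and what is new in it is the five-membered isothiazole ring of C6, N3, S2, C1 and C8. C6 now bears the benzene ring as a substituent of the new ring, C1 bears the bromine, C8 bears the hydrogen, and S2 stands between N3 and C1.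

Both barriers are electronic energies in the gas phase, counted from the separated molecules, on geometries from B3LYP-D3(BJ)/def2-SVP. From B3LYP/def2-SVP to B3LYP-D3(BJ)/def2-SVP this step's barrier goes from 14.9 kcal/mol to 7.9 kcal/mol: by -7.0 kcal/mol. The 298 steps of its class computed alike show -8.1 kcal/mol in the median for that change, eight of ten between -10.0 kcal/mol and -6.1 kcal/mol: this step lies inside that span. In eight of ten or more of these steps the class's median, added to the barrier at B3LYP/def2-SVP, gave the barrier at B3LYP-D3(BJ)/def2-SVP to within 2.0 kcal/mol: on a next step of the class computed alike allow for that much. On this step itself 14.9 kcal/mol with the median added gives 6.8 kcal/mol, 1.1 kcal/mol from the 7.9 kcal/mol at B3LYP-D3(BJ)/def2-SVP: within that allowance.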